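`Cl[C:9]#[N+:4][N-:3]c1ccccc1.C[C:1]#[C:6]c1ccco1>>C[c:1]1[n:3](-c2ccccc2)[n:4][c:9](Cl)[c:6]1-c1ccco1`

`c1ccc([N-:3][N+:4]#[CH:9])cc1.C[C:1]#[C:6]c1ccco1>>C[c:1]1[n:3](-c2ccccc2)[n:4][cH:9][c:6]1-c1ccco1`

The two reactions drawn here belong to one class: read from left to right, each is a 1,3-dipolar cycloaddition of a nitrile imine to an alkyne.

The one change between the two drawings stands on C9: the chloro member carries a chlorine atom there, the hydrogen member a hydrogen atom. Everything else is common to both. The first molecule in each reaction is a chain of three atoms with a phenyl ring at one end: C9 is triple-bonded to N4, which carries the positive charge, and N4 is bonded to N3, which carries the negative charge and the phenyl ring. The second molecule is an alkyne, with its triple bond between C1 and C6. C1 carries a methyl group, and C6 carries a furan ring, attached through the ring carbon next to the oxygen. In both members two bonds form: C9-C6 at one end of the chain and N3-C1 at the other. No bond is drawn as breaking. C9-N4 and C6-C1 are triple bonds in the reactants and ring bonds in the products. The changed group sits directly on a reacting atom: C9 is an end of the chain and one of the two atoms of the new bond C9-C6. Each product is a pyrazole, a five-membered ring of N3, N4, C9, C6 and C1. The ring bears the phenyl ring on N3, the methyl group on C1 and the furan ring on C6. C9 bears chlorine in the product of the chloro member and hydrogen in the product of the hydrogen member.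

Which barrier is the lower is said only for gaps over 1.0 kcal/mol; the kind of energy and the level stay the same throughout: electronic energy, at B3LYP-D3(BJ)/def2-SVP; the energies in both media rest on the geometries optimised in the gas phase; the zero of both barriers is the separated molecules.

In the gas phase, the chloro member has a barrier of 2.1 kcal/mol and the hydrogen member one of 4.5 kcal/mol; between the two lies a gap of 2.4 kcal/mol, the chloro member being the lower.

The chloro member comes to a barrier of 3.8 kcal/mol in a conductor-like polarizable continuum model of acetonitrile, the hydrogen member to one of 6.8 kcal/mol; the chloro member's is the lower by 3.0 kcal/mol.

The chloro member's barrier moves by +1.7 kcal/mol from the gas phase to the conductor-like model of acetonitrile, the hydrogen member's by +2.3 kcal/mol; the hydrogen member's barrier less the chloro member's makes a gap of +2.4 kcal/mol before the change and of +3.0 kcal/mol after, a move of 0.6 kcal/mol.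

For the 35 pairs counted in this class, which 56 reactions make up, barriers move by 1.8 kcal/mol in the median, gaps by 0.5 kcal/mol, each taken without its sign; in eight of ten pairs the gap moves by 0.8 kcal/mol at most; the order that is called in the gas phase, in 20 pairs, stands in the conductor-like model of acetonitrile in 15, is turned round in none and is too close to call in 5; the count takes in this pair too.

Should a further pair of this class come up, the estimate of the gap in the conductor-like model of acetonitrile is the gap in the gas phase, to within 0.8 kcal/mol in eight cases of ten; against a gap's 0.5 kcal/mol, a barrier's own median move is 1.8 kcal/mol: twice as much or more; what is counted is what the change of medium does to a pair's gap, not the error of the continuum model.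

The gap of this pair moves by 0.6 kcal/mol, which lies within the 0.8 kcal/mol that covers eight cases of ten; the chloro member has the lower barrier in the gas phase and in the conductor-like model of acetonitrile alike: the order holds.

How often such an estimate holds was counted on some computed cases of the class; for further cases it may hold less often.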